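How high is the barrier for closing this chain to a ring, and what margin do I keep on a further step of the same kind?

Let us take it slowly and begin with the groups that sit on the reacting atoms in the drawing: `C[C:1](/[CH:4]=[N:7]/c1ccc(-c2ncco2)cc1)=[N+:8]=[N-:2]>>C[c:1]1[cH:4][n:7](-c2ccc(-c3ncco3)cc2)[n:2][n:8]1`. As drawn, from left to right, this step is a ring closure of an alpha-diazoimine to a 1,2,3-triazole.

The reactant is an open chain. C1 carries a methyl group and is the carbon of a diazo group: it is double-bonded to N8, which bears a formal positive charge, and N8 is double-bonded to the terminal N2, which bears a formal negative charge. The remaining neighbour of C1 is C4, a carbon with one hydrogen. C4 is double-bonded to the imine nitrogen N7, and N7 bears a phenyl ring. At the position opposite N7, that phenyl ring carries an oxazole ring, attached through the carbon between the oxazole's nitrogen and oxygen.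

Now read along the chain: N7, C4, C1, N8, N2. One bond forms, N7-N2, and it joins the two ends of that chain. In the same step, C4-C1 gains double-bond character, and N7-C4 and C1-N8 each drop to a single bond.

What is new in the product is a five-membered ring of two carbons and three nitrogens, with no formal charge on any atom. N7 now has three neighbours: C4, N2 and the phenyl carbon.

The two barriers told here count from the minimum at the reactant end of the path; in this class one molecule passes through the saddle point; all at B3LYP-D3(BJ)/def2-SVP in the gas phase, the geometries and harmonic frequencies too. The energy that vibrations keep at absolute zero, the zero-point energy, differs between starting point and saddle point: that difference is added to the electronic barrier. -0.2 kcal/mol: that is the correction of this step, whose barrier is 6.7 kcal/mol in electronic energy and 6.5 kcal/mol with zero-point energy. 38 steps of the class are counted: their median correction is -0.2 kcal/mol, and four of five run from -0.3 kcal/mol to -0.1 kcal/mol; this step's correction lies inside that range. The rule to carry over: electronic barrier less 0.2 kcal/mol gives the barrier with zero-point energy, within 0.1 kcal/mol for at least four in five counted steps. Applied here the rule yields 6.5 kcal/mol, the calculation 6.5 kcal/mol; that leaves 0.0 kcal/mol, which is inside the margin.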